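The groups first. Here is the drawing: `C=[CH:7][C:8](N)=[C:6]=O>>C=[C:7]=[C:8](N)[CH:6]=O`. On the left, C7 carries a methylene end through a double bond, and it also carries H7. C8 stands next to it and carries the amino group. C6 stands on the other side of C8, with a double bond to C8 and a double bond to oxygen. C6 has no hydrogen on the left. On the right, C6 has the former H7 and its oxygen, and the amino group still sits on C8. So H7 moves from C7 to C6. That is one hydrogen going from one end of a three-carbon unit to the other, with C8 in the middle. I commit to that reading.

Now the bonds. C6-H7 forms. C7-H7 breaks. C8-C7 rises to a double bond. C8-C6 drops to a single bond. At the transition state the reacting atoms form a ring of four atoms: C7, C8, C6 and H7. Nothing else changes in the drawing.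

What should such a shift cost? I set down what a forecaster expected from the structures alone. The forecaster reasoned that no base or acid would assist, and it reasoned that H7 would have to be carried through the ring unaided. The forecaster argued that a shift of this kind would be orbitally disfavoured. The forecaster thought the amino group and the methylene end would soften that penalty and leave it in place. From that penalty the forecaster guessed a figure for the barrier.

Then the sequence. The forecaster reasoned that C7-H7 would stretch first, and it reasoned that C6-H7 would form as H7 passed over C8. The forecaster judged that a ketene and a vinyl group traded for an aldehyde and an allene would leave the two ends comparable in stability. It concluded that the transition state should be central. The forecaster pictured one coordinated transfer with no intermediate, and it concluded that the path would run in one stage.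

That is the expectation on paper. I turn to the calculation and fix the conventions. Barriers are counted from the minimum at the reactant end of the path; unless something else is named they are given in electronic energy, in the gas phase, at B3LYP-D3(BJ)/def2-SVP. For the bonds, the bond orders are of Wiberg's kind, in the IAO basis and the charges are IAO charges.

I walk the path from the reactant end. The thing to watch is H7 and its two carbons. At 4% of the stretch of the path in which the bonds change the electronic energy at B3LYP-D3(BJ)/def2-SVP in the gas phase is 30.2 kcal/mol above the minimum at the reactant end of the path, with C6-H7 at 1.95 Å (bond order 0.04), C7-H7 at 1.12 Å (0.88). I keep those two distances in mind.

Next I look for the top of the climb. Where along the stretch does it sit? The transition state lies at 52% of the stretch of the path in which the bonds change. The blind forecast that the transition state would be central holds: judged by how far the bond changes have come, the transition state is central.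

How high is it? The climb comes out as a barrier in electronic energy above the minimum at the reactant end of the path at B3LYP-D3(BJ)/def2-SVP in the gas phase that comes to 54.8 kcal/mol. Beside it stands a barrier in electronic energy above the minimum at the reactant end of the path at ωB97M-V/def2-TZVP//B3LYP-D3(BJ)/def2-SVP in the gas phase that comes to 60.5 kcal/mol. On the height of the top, the blind forecast of 60.0 kcal/mol for the barrier in electronic energy above the minimum at the reactant end of the path at B3LYP-D3(BJ)/def2-SVP in the gas phase was 5.2 kcal/mol too high.

Now the two bonds to H7. Do they change in one go, or one after the other? I take each bond in turn and ask where it stands midway. C7-H7 is half changed at 50% of the stretch of the path in which the bonds change, and C6-H7 is half changed at 54% of that stretch. As for the sequence, the blind forecast that C7-H7 would change before C6-H7 along the path stays open: the calculation does not settle it.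

One more question remains. How many stages does the path have? The forecast that the path would run in one stage holds: along the path the bonds change in one stage.

I go on to the other side of the top. Once again I look at H7 and its two carbons. At 90% of the stretch of the path in which the bonds change the electronic energy at B3LYP-D3(BJ)/def2-SVP in the gas phase is 36.9 kcal/mol above the minimum at the reactant end of the path, with C6-H7 at 1.14 Å (bond order 0.82), C7-H7 at 1.87 Å (0.06). The point at 90% of that stretch is not the path's end: its energy stands 32.6 kcal/mol above the minimum at the product end of the path. The calculation gives a reaction energy in electronic energy between the minima at the two ends of the path at B3LYP-D3(BJ)/def2-SVP in the gas phase that comes to 4.3 kcal/mol. At this level the product end lies somewhat higher than the forecaster's guess of comparable stability would put it.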